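I read the drawing first: `c1ccc([C:9]#[N+:3][S-:4])cc1.CCC[CH:1]=[CH2:8]>>CCC[C@H:1]1[S:4][N:3]=[C:9](c2ccccc2)[CH2:8]1`. A phenyl ring sits on C9. C9 is triple-bonded to N3, and N3 is joined to S4, which carries the formal negative charge. N3 carries the formal positive charge. On the other molecule, a propyl chain sits on C1, and C8 is a bare methylene end.

I see two new bonds: C9-C8 and S4-C1. So sulfur ends up on the carbon with the propyl chain, and C9 ends up on the methylene end. C8-C1 drops to a single bond, and C9-N3 drops to a double bond. The product has a five-membered ring of sulfur, nitrogen and three carbons.

The step drawn here, read from left to right, is a 1,3-dipolar cycloaddition of a nitrile sulfide to an alkene.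

Now I ask how high the climb is. The forecaster judged this nitrile sulfide to be a high-energy and weakly bound dipole. It reasoned that the frontier orbital gap toward an ordinary alkene should be small. The forecaster concluded that the transition state should lie low. The forecaster also reasoned that the step should run strongly downhill because a weak dipole and an alkene pi bond would give way to new sigma bonds and a conjugated imine.

I fix my frame before I take any number. The setting, unless another is named: electronic energy, ωB97M-V/def2-TZVP//B3LYP-D3(BJ)/def2-SVP, the gas phase, with a barrier measured from the separated molecules.

The calculation gives a barrier of 9.3 kcal/mol above the separated molecules, in electronic energy at ωB97M-V/def2-TZVP//B3LYP-D3(BJ)/def2-SVP in the gas phase. On the height of this saddle point, the blind forecast of 9.0 kcal/mol for the barrier in electronic energy above the separated molecules at ωB97M-V/def2-TZVP//B3LYP-D3(BJ)/def2-SVP in the gas phase was 0.3 kcal/mol too low, which counts as a hit.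

That is one number for one saddle point. I now change the kind of energy, one term at a time. Zero-point energy is the vibrational energy that a molecule keeps even at absolute zero. With that term I have a barrier of 10.1 kcal/mol above the separated molecules, in electronic energy with zero-point energy at ωB97M-V/def2-TZVP//B3LYP-D3(BJ)/def2-SVP in the gas phase. Enthalpy is my next stop, and there I find a barrier of 9.8 kcal/mol above the separated molecules, in enthalpy at ωB97M-V/def2-TZVP//B3LYP-D3(BJ)/def2-SVP in the gas phase.

The harmonic treatment gives a barrier of 22.1 kcal/mol above the separated molecules, in free energy (harmonic, 1 atm) at ωB97M-V/def2-TZVP//B3LYP-D3(BJ)/def2-SVP in the gas phase. Going from electronic energy to free energy (harmonic, 1 atm) at B3LYP-D3(BJ)/def2-SVP in the gas phase raises the barrier, counted from the separated molecules, by 12.8 kcal/mol. I switch the treatment of the low modes and get a barrier of 23.1 kcal/mol above the separated molecules, in free energy (low modes after Grimme, 1 atm) at ωB97M-V/def2-TZVP//B3LYP-D3(BJ)/def2-SVP in the gas phase.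

Then I change the standard state. The harmonic count becomes a barrier of 20.2 kcal/mol above the separated molecules, in free energy (harmonic, 1 M) at ωB97M-V/def2-TZVP//B3LYP-D3(BJ)/def2-SVP in the gas phase. The Grimme count becomes a barrier of 21.2 kcal/mol above the separated molecules, in free energy (low modes after Grimme, 1 M) at ωB97M-V/def2-TZVP//B3LYP-D3(BJ)/def2-SVP in the gas phase.

So far I have counted from the separated molecules. The two partners also form a complex, and that gives me a second starting point. From that complex I read a barrier of 15.1 kcal/mol above the complex of the two partners, in electronic energy at ωB97M-V/def2-TZVP//B3LYP-D3(BJ)/def2-SVP in the gas phase. In free energy, the same start yields a barrier of 18.1 kcal/mol above the complex of the two partners, in free energy (harmonic, 1 M) at ωB97M-V/def2-TZVP//B3LYP-D3(BJ)/def2-SVP in the gas phase. Counted from the complex of the two partners the barrier in electronic energy at B3LYP-D3(BJ)/def2-SVP in the gas phase is 7.4 kcal/mol higher than counted from the separated molecules. Keep basis-set superposition in mind: with a double-zeta basis, partners that sit close use each other's basis functions, so the complex and the saddle point both come out a few kcal/mol too low relative to the separated molecules.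

That leaves the place where the step leads. The step has a reaction energy that comes to -53.2 kcal/mol between the separate, relaxed molecules of the two sides, in electronic energy at ωB97M-V/def2-TZVP//B3LYP-D3(BJ)/def2-SVP in the gas phase. The blind forecast of -47.0 kcal/mol for the reaction energy in electronic energy between the separate, relaxed molecules of the two sides at ωB97M-V/def2-TZVP//B3LYP-D3(BJ)/def2-SVP in the gas phase was 6.2 kcal/mol too high. The path has a reaction energy that comes to -46.7 kcal/mol between the minima at the two ends of the path, in electronic energy at ωB97M-V/def2-TZVP//B3LYP-D3(BJ)/def2-SVP in the gas phase. The same path shows a reaction energy that comes to -37.7 kcal/mol between the minima at the two ends of the path, in electronic energy at B3LYP-D3(BJ)/def2-SVP in the gas phase.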